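The 4-acetylphenyl member is drawn as `CC(=O)c1ccc([C@H:7]2[CH:1]=[CH:5][CH2:2][N:6]=[N:4]2)cc1>>CC(=O)c1ccc(/[CH:7]=[CH:1]\[CH:5]=[CH2:2])cc1.[N:6]#[N:4]`, and the methyl member as `C[C@H:7]1[CH:1]=[CH:5][CH2:2][N:6]=[N:4]1>>C/[CH:7]=[CH:1]\[CH:5]=[CH2:2].[N:6]#[N:4]`. As drawn, from left to right, either reaction is a retro-Diels-Alder loss of dinitrogen from a 3,6-dihydropyridazine to a diene.

Both reactants share one core, a six-membered ring with two adjacent nitrogen atoms and one carbon-carbon double bond. Read from the substituted carbon, the ring runs C7, C1, C5, C2, N6, N4 and closes back on C7. C1-C5 and N6-N4 are its double bonds as drawn, C2 is a methylene carbon, and C7 is a stereocentre bearing one hydrogen and the varied group. Two bonds break in each reaction, C7-N4 and C2-N6, and no bond forms between atoms that were unbonded in the ring. C7-C1 rises to a double bond. C5-C2 rises to a double bond. C1-C5 drops to a single bond. N6-N4 rises to a triple bond. The one change between the two reactions is the group on C7, which sits directly on an atom at which a bond breaks. In the 4-acetylphenyl member that group is a benzene ring joined to C7 through one ring carbon, with an acetyl group at the para position; in the methyl member it is a methyl group. Each reaction gives two products: dinitrogen, from N6 and N4, and an open-chain diene running C7, C1, C5, C2, with C2 as its methylene end and the varied group on C7, drawn cis to C5 across C7-C1.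

Either member's barrier starts from the reactant at its lowest located minimum; all barriers here come from one level, B3LYP-D3(BJ)/def2-SVP, in the gas phase; a gap is called only where it is larger than 1.0 kcal/mol; both kinds of energy are asked on one set of geometries, optimised at B3LYP-D3(BJ)/def2-SVP, with the harmonic frequencies from there; for the free energies every molecule counts as an ideal gas at 1 atm and 298.15 K. In electronic energy the barrier is 8.3 kcal/mol for the 4-acetylphenyl member and 11.9 kcal/mol for the methyl member: the two lie 3.6 kcal/mol apart, and the 4-acetylphenyl member has the lower barrier. In free energy, the 4-acetylphenyl member has a barrier of 6.8 kcal/mol and the methyl member one of 9.8 kcal/mol; the gap is 3.0 kcal/mol, and the lower barrier is the 4-acetylphenyl member's. The change from electronic energy to free energy moves the 4-acetylphenyl member's barrier by -1.5 kcal/mol and the methyl member's by -2.1 kcal/mol; with its sign, as the methyl member's barrier less the 4-acetylphenyl member's, the gap reads +3.6 kcal/mol and then +3.0 kcal/mol: a move of 0.6 kcal/mol. For the 315 pairs counted in this class, which 253 reactions make up, a single barrier moves by a median of 1.8 kcal/mol, the gap of a pair by a median of 0.4 kcal/mol, signs left aside; eight of ten gaps keep within 0.7 kcal/mol; where the gap is called in electronic energy, in 144 pairs, the order holds in free energy in 120, turns in none and is too close to call in 24; the count holds this pair too. With a further pair of the class in view, carry the gap over from electronic energy to free energy unchanged and allow 0.7 kcal/mol, which covers eight cases of ten; a single barrier is another matter: its median move, 1.8 kcal/mol, is at least twice the gap's, 0.4 kcal/mol; these numbers are on the change of the kind of energy alone, not on how true the harmonic treatment is. This pair's own move of the gap, 0.6 kcal/mol, lies within the 0.7 kcal/mol of eight in ten; the pair's order holds: the 4-acetylphenyl member has the lower barrier in electronic energy and in free energy.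

How often such an estimate holds was counted on some computed cases of the class; for further cases it may hold less often.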